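Take the reaction as drawn, `N#CC[C:1]#[N+:2][N-:4][CH:6]=[CH2:8]>>N#CC[C:1]1=[N:2][N:4]=[CH:6][CH2:8]1`, and begin with the groups at the reacting atoms. As drawn, from left to right, this step is a 1,5-electrocyclisation of an N-vinyl nitrile imine. What sits on C1? A cyanomethyl group: a methylene carbon joined to C1 on one side and to a cyano group on the other. Beyond that group, C1 has only its triple bond to N2, so it carries no hydrogen. N2 bears the formal positive charge, N4 bears the formal negative charge, and these two nitrogens are joined to each other. And what sits on N4? The vinyl group, attached through C6. C6 carries one hydrogen, and C8, the terminal carbon, carries two. You can read the reacting atoms as an open chain, C1, N2, N4, C6, C8, with the cyanomethyl group hanging from one end and a methylene end at the other. The cyano group and its methylene carbon take no part in the bond changes.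

So which bonds change? Look at the two ends of that chain, because they are the atoms that meet. C1-C8 forms, and that is the new bond of this step. Along the chain, the drawn bonds shift. C1-N2 is a triple bond in the reactant and a double bond in the product. N4-C6 rises to a double bond. C6-C8 drops to a single bond. The product carries no formal charge on N2 or N4. What is new in it is a five-membered ring, with the cyanomethyl group on C1 and C8 as a ring methylene between C1 and C6.

Geometries from B3LYP-D3(BJ)/def2-SVP; on them electronic energies in the gas phase, barriers from the reactant at its lowest located minimum. 17.8 kcal/mol at B3LYP-D3(BJ)/def2-SVP, 13.6 kcal/mol at ωB97M-V/def2-TZVP: this step's barrier moves by -4.2 kcal/mol between the two. Eight of ten of the 52 steps of its class computed alike show a move between -4.3 kcal/mol and -2.9 kcal/mol, with a median of -3.2 kcal/mol: this step lies inside that span. A next step of this class computed alike: its barrier at B3LYP-D3(BJ)/def2-SVP plus the class's median, give or take 1.1 kcal/mol, is what to expect at ωB97M-V/def2-TZVP: it held in eight of ten or more of these steps. On this step itself 17.8 kcal/mol with the median added gives 14.6 kcal/mol, 1.0 kcal/mol from the 13.6 kcal/mol at ωB97M-V/def2-TZVP: within that allowance; taken as it is, the barrier at B3LYP-D3(BJ)/def2-SVP misses that at ωB97M-V/def2-TZVP by 4.2 kcal/mol; this step is one of the 52 steps counted.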